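A: We begin at the reactant end of the path, with the reaction as drawn: `C[C:6](=[CH2:2])[N-:5][N+:7]#[C:4]c1ccccc1>>C[C:6]1=[N:5][N:7]=[C:4](c2ccccc2)[CH2:2]1`.

B: Take me through the left side, atom by atom.

A: C6 carries a methyl group and is double-bonded to the methylene end, C2. C6 is also bonded to N5, which bears the negative charge. N5 is bonded to N7, which bears the positive charge, and N7 is triple-bonded to C4. The phenyl group stands on C4.

B: And the right side?

A: A five-membered ring made of C6, N5, N7, C4 and C2, with the methyl group still on C6 and the phenyl group still on C4. Neither N5 nor N7 bears a formal charge there.

B: Which bonds change as drawn?

A: C4-C2 forms, and it closes the ring. N5-C6 rises to a double bond. C6-C2 drops to a single bond. C4-N7 is drawn triple on the left and double on the right.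

A: The step drawn here, read from left to right, is a 1,5-electrocyclisation of an N-vinyl nitrile imine.

B: Which conventions do we count with from here on?

A: What follows is electronic energy at B3LYP-D3(BJ)/def2-SVP in the gas phase wherever nothing else is named, with each barrier counted from the minimum at the reactant end of the path. By bond order is meant the Wiberg bond order in the IAO basis.

B: Which bond do we watch along the path?

A: C4-C2, the bond that closes the ring. In the calculation, at 26% of the stretch of the path in which the bonds change the electronic energy at B3LYP-D3(BJ)/def2-SVP in the gas phase is 16.7 kcal/mol above the minimum at the reactant end of the path, with C4-C2 at 2.48 Å (bond order 0.25).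

B: Where does the transition state lie?

A: The transition state lies at 32% of the stretch of the path in which the bonds change.

B: How high is the climb to it?

A: The calculation gives a barrier in electronic energy above the minimum at the reactant end of the path at B3LYP-D3(BJ)/def2-SVP in the gas phase that comes to 17.1 kcal/mol. Beside it stands a barrier in electronic energy above the minimum at the reactant end of the path at ωB97M-V/def2-TZVP//B3LYP-D3(BJ)/def2-SVP in the gas phase that comes to 13.6 kcal/mol.

B: How far has the bond change come at that saddle point?

A: Judged by how far the bond change has come at the transition state, 27% (under 40% early, over 60% late), the transition state is early; the per cent of the stretch says where it lies on the way, which is another measure. Along the path the bonds change in one stage.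

B: How far along the stretch is C4-C2 half changed?

A: C4-C2 is half changed at 49% of the stretch of the path in which the bonds change.

B: What does C4-C2 look like toward the close of that stretch?

A: As computed, at 99% of the stretch of the path in which the bonds change the electronic energy at B3LYP-D3(BJ)/def2-SVP in the gas phase is 23.8 kcal/mol below the minimum at the reactant end of the path, with C4-C2 at 1.66 Å (bond order 0.96). The point at 99% of that stretch is not the path's end: its energy stands 16.5 kcal/mol above the minimum at the product end of the path. The step comes with a reaction energy in electronic energy between the minima at the two ends of the path at B3LYP-D3(BJ)/def2-SVP in the gas phase that comes to -40.3 kcal/mol. On the same geometries the more reliable ωB97M-V/def2-TZVP gives this step a reaction energy of -51.5 kcal/mol.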